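Which bonds change in this step, and how high is its barrier? In `N#CCC1(CC#N)CC[C:9](=[O+:2][O-:6])CC1>>N#CCC1(CC#N)CC[C:9]2(CC1)[O:2][O:6]2`, C9 carries two ring methylene groups and a double bond to O2, and O2 in turn carries the terminal O6. The step drawn here, read from left to right, is a closure of a carbonyl oxide to a dioxirane. O2 bears a formal positive charge and O6 a formal negative charge, and these are the only formal charges in the reactant. C9 belongs to a six-membered carbocycle. Three bonds from C9 along either arm of that ring stands a quaternary carbon with two identical side chains, each a methylene group ending in a cyano group. One molecule makes up each side of the reaction. The bond C9-O6 forms, and C9-O2 drops to a single bond. The new bond closes a three-membered ring of C9, O2 and O6 in `N#CCC1(CC#N)CC[C:9]2(CC1)[O:2][O:6]2`, and this ring shares C9 with the carbocycle. C9 now bears two oxygens and two ring methylene groups, and both formal charges are gone. B3LYP-D3(BJ)/def2-SVP, gas phase, for energies, geometries and harmonic frequencies alike; in this class one molecule passes through the saddle point, and both barriers count from the reactant at its lowest located minimum. To the electronic barrier is added the change in zero-point energy, the energy that a molecule's vibrations keep even at absolute zero. A correction of -0.5 kcal/mol leads from this step's barrier of 22.3 kcal/mol in electronic energy to 21.8 kcal/mol with zero-point energy. 32 steps of the class are counted: their median correction is -0.9 kcal/mol, and four of five run from -1.4 kcal/mol to -0.7 kcal/mol; this step's correction lies over that range. Take 0.9 kcal/mol off a further step's electronic barrier to estimate its barrier with zero-point energy; of the class's counted steps at least four in five lay within the margin, 0.5 kcal/mol. On this step the rule predicts 21.4 kcal/mol, the calculation finds 21.8 kcal/mol, 0.4 kcal/mol away, inside the margin; the margin is the greater distance from the median to an end of the range, so a step past the end nearer the median may still fall inside it.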